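Begin with what the forecaster could see, and what not. It saw the structures, the bonds that change, the level and the medium, and it saw no number from the calculation. Here is the step as it stood on the page: `C1O[C@H](O[C@H]2[C@@H:9]([O:7][C:2](C)=[O:8])[C@H:5](O)[C@@H]([C@@H]1O2)O)[C@H](C)CCC[C@@H](C)[C@H]1[C@@H]2C=C(CC[C@@H]2C(C)=CC1)C>>[OH:8][C:2](=[O:7])C.C(CC[C@H]([C@H]1[C@H]2[C@H](CCC(C)=C2)C(C)=CC1)C)[C@@H](C)[C@@H]1OC[C@H]2O[C@H]([CH:9]=[C:5]([C@@H]2O)O)O1`

The reaction is a loss of acetic acid from an acetate.

You can read a good deal off that drawing yourself. In the reactant C9 carries the acetate group through O7, and its ring neighbour C5 carries a hydroxyl group and H5. Which bonds change? O8-H5 forms, while O7-C9 and C5-H5 break. C2-O7 becomes double, C2-O8 drops to a single bond, and C9-C5 turns into a double bond. C5 keeps its hydroxyl group, so the new double bond in the ring product carries it. The other product is acetic acid.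

Now, what would you do with only this in front of you? The forecaster pictured O8 reaching across a cyclic array to take H5 from C5. The forecaster reasoned that the step should be concerted and asynchronous. The forecaster expected the carbon-oxygen bond to stretch well ahead of the proton transfer. Partial positive charge should then develop at C9. The forecaster argued that the two oxygens on the neighbouring acetal carbon would disfavour that charge and should raise the barrier. The hydroxyl group on C5 was thought to offset this only slightly. The forecaster judged that flattening C9 and C5 in the bridged acetal should cost some energy too. The forecaster concluded that the barrier should be slightly raised by these effects. For the geometry, O7-C9 was expected to be strongly stretched at the transition state. In the forecaster's view the proton should be shared between C5 and O8 and lie slightly closer to O8.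

Now turn to the calculation.

The source of both geometries and energies is OrbMol v2 (a neural network potential). The potential imitates ωB97M-V in def2-TZVPD. A small network taught on like steps at the potential's target DFT level adjusted the electronic energies and left the geometries unchanged.

The zero is the minimum on the reactant side, in gas-phase free energy (298 K, 1 atm, Grimme's treatment of low modes).

How high is the barrier, then? The step comes out with a 47.6 kcal/mol barrier. The path was traced from one starting conformer.

The blind forecast of 48.0 kcal/mol for the barrier lies 0.4 kcal/mol over the calculated value.

The step also has an energy change of -1.4 kcal/mol between the path's two minima, where the products lie together as one complex.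

What about the hydrogen's old partner? The calculation shows a C5-H5 separation of 1.09 Å at the reactant end of the path and a C5-H5 distance of 1.31 Å at the transition state.

Where does the bond at C9 stand? The optimised structures show an O7-C9 distance of 1.43 Å at the start of the path and an O7-C9 distance of 1.99 Å at the transition state.

The guess of 2.15 Å for O7-C9 is 0.16 Å longer than the calculated value.

How far has each bond changed at the transition state? The Wiberg bond orders were computed with GFN2-xTB.

The bonds that form and break carry O7-C9 with a bond order of 0.32 in the transition structure, C5-H5 with a bond order of 0.44 and O8-H5 with a bond order of 0.36.

Around the acetate carbon and in the ring you find C2-O8 with a bond order of 1.41, C2-O7 with a bond order of 1.48 and C9-C5 with a bond order of 1.33.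

And O8, the hydrogen's new partner? Here the structures give an O8-H5 distance of 0.98 Å at the path's product end and an O8-H5 distance of 1.32 Å at the saddle point.

The forecast of 1.25 Å for O8-H5 is 0.07 Å shorter than the calculated value. A hydrogen bond that is not drawn joins the former H5 to a bridging oxygen at the end. The thermal terms come from the uncorrected potential.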